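The cyano member is drawn as `N#C[C:4]1=[CH:1][CH:5]=[CH:6]CC1.O=[N+]([O-])[C:7]#[C:8]C(F)(F)F>>N#C[C@@:4]12CC[C@@H:6]([CH:5]=[CH:1]1)[C:7]([N+](=O)[O-])=[C:8]2C(F)(F)F`, and the methyl member as `C[C:4]1=[CH:1][CH:5]=[CH:6]CC1.O=[N+]([O-])[C:7]#[C:8]C(F)(F)F>>C[C@:4]12CC[C@H:6]([CH:5]=[CH:1]1)[C:7]([N+](=O)[O-])=[C:8]2C(F)(F)F`. The pair shown is made of two reactions of a single class: each time, from left to right as drawn, a Diels-Alder reaction with an alkyne as the dienophile.

One group separates the two drawings: the cyano member carries a cyano group on C4, where the methyl member carries a methyl group. The left-hand side of each reaction holds two separate molecules. One is a six-membered carbon ring with double bonds C4-C1 and C5-C6, joined by the single bond C1-C5, and with two methylene carbons completing the ring between C6 and C4. The other partner is common to both members: a short chain whose triple bond C8-C7 has a nitro group on C7 and a trifluoromethyl group on C8. The right-hand side holds one molecule. Two bonds form, C4-C8 and C6-C7, and they tie the partners into a single bicyclic skeleton with C4 and C6 as its bridgeheads. A new six-membered ring runs through C4, C1, C5, C6, C7 and C8. No bond breaks outright. C4-C1 drops to a single bond, C5-C6 drops to a single bond, and C1-C5 rises to a double bond. C8-C7, triple on the left, is drawn double on the right. The changed group sits directly on C4, an atom whose bonds change. On the left, that atom is one end of the diene; on the right, it is a bridgehead bonded to C8.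

The same structures, those optimised in the gas phase, are used in both media; both reaction energies are defined alike: the difference between the separate, relaxed molecules of the two sides, with the left-hand side subtracted; reaction energies are ranked with their signs, the more negative being the lower, and not ranked at 1.0 kcal/mol or less apart; the reaction energies compared are electronic ones, from the single level B3LYP-D3(BJ)/def2-SVP. Taken in the gas phase, the reaction energy is -63.8 kcal/mol in the cyano member's case and -71.6 kcal/mol in the methyl member's: the methyl member is lower in reaction energy by 7.8 kcal/mol. In a conductor-like polarizable continuum model of toluene the reaction energy of the cyano member is -64.1 kcal/mol and that of the methyl member -72.1 kcal/mol; the two differ by 8.0 kcal/mol, with the methyl member the lower. The difference, the methyl member's reaction energy less the cyano member's, is what a formal exchange would cost or give: the methyl member's reaction forwards together with the cyano member's backwards. As the medium changes, the cyano member's reaction energy shifts by -0.3 kcal/mol, the methyl member's by -0.5 kcal/mol; that takes the difference from -7.8 kcal/mol to -8.0 kcal/mol: a change of 0.2 kcal/mol. The count for this class covers 112 pairs built from 157 reactions: one reaction energy shifts by 0.5 kcal/mol and a pair's difference by 0.2 kcal/mol (median sizes); in eight pairs out of ten the difference changes by 0.4 kcal/mol at most; of 92 pairs with a lower member in the gas phase, that member is still the lower in the conductor-like model of toluene in 87, the other one in none, and the call is too close in 5; this pair is one of the pairs counted for the class. For a pair of the class that was not counted, the difference in the gas phase is kept as the estimate in the conductor-like model of toluene, with 0.4 kcal/mol either way covering eight cases out of ten; in 87 of the 92 ranked pairs the lower member stays the same; single reaction energies are shifted at least twice as much, 0.5 kcal/mol against 0.2 kcal/mol in the median; the 0.4 kcal/mol reflects how the differences scatter, not how accurate the continuum model is. In this pair the difference changes by 0.2 kcal/mol, within the rule's 0.4 kcal/mol; in the gas phase as in the conductor-like model of toluene, the lower reaction energy belongs to the methyl member.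

How often such an estimate holds was counted on some computed cases of the class; for further cases it may hold less often.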